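One bond has to be made in `COCc1cc[n:5][c:4]([N:9]=[N+:1]=[N-:2])c1>>COCc1cc[n:5]2[c:4](c1)[n:9][n:1][n:2]2`, and that is N5-N2; none has to be broken. N5 is the nitrogen of the six-membered ring, and N2 is the end nitrogen of the azide group on C4. I read this drawing like any ring closure: count the atoms and see which two ends have to meet. The chain runs from N5 through C4, then N9 and N1, to N2, so joining its two ends closes a ring of five atoms. Four of those atoms are nitrogens and one is a carbon. The new ring shares two atoms, N5 and C4, with the six-membered ring, which gives a tetrazole fused to that ring.

No atom leaves and no atom comes in, so product and reactant are isomers. The methoxymethyl group stands para to N5 and comes through the arrow unchanged. As drawn, the azide carries a formal plus on N1 and a formal minus on N2, and the product is drawn with neither charge. C4-N9 appears on the left as the link between the azide and the six-membered ring, and on the right as a bond of the new ring. N1-N2 stands on both sides too, on the left inside the azide and on the right in the new ring. So what does it cost to bring N2 onto N5?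

Each number in a solvent rests on single points at the gas-phase geometries, in electronic energy at B3LYP-D3(BJ)/def2-SVP, and is set against the gas phase; the barrier is counted from the minimum at the reactant end of the path; up to 0.5 kcal/mol counts as about the same. The calculation gives this ring closure a barrier of 20.3 kcal/mol in the gas phase. The step has one new bond, N5-N2, joining the azide end to the ring nitrogen. In acetonitrile the conductor-like model lowers the barrier by 1.3 kcal/mol and SMD lowers it by 2.1 kcal/mol. In toluene the conductor-like model lowers the barrier by 0.7 kcal/mol and SMD lowers it by 1.3 kcal/mol. In the conductor-like model the barrier comes out 0.6 kcal/mol lower in acetonitrile than in toluene. The methoxymethyl group stays outside the new ring. By charge is meant the IAO charge. The labelled atoms are the ring nitrogen N5, the ring carbon C4 and the azide nitrogens N9, N1 and N2; at them N5-N2 forms, and C4-N9, N9-N1 and N1-N2 change their order. Signs aside, the labelled atoms bear 0.36 e less charge at the transition state than at the reactant end of the path. Of every 100 steps computed alike whose labelled atoms bear over 0.10 e less charge, signs aside, at the transition state, acetonitrile in the conductor-like model lowers the barrier in 31, leaves it about the same in 36 and raises it in 33: this step is one of the 31 with the lower barrier; in SMD acetonitrile lowers this step's barrier.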